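`C[C@@:6]12[C@H](C3CCC3)C[C@@H:4]([N:8]=[N:5]1)[N:1]=[N:9]2`

Of the two bridgehead carbons in this bicyclic compound, C6 carries a methyl group and C4 a hydrogen. Their neighbours differ as well: next to C6 stands the ring carbon that bears the cyclobutyl group, and next to C4 stands a methylene group. Three bridges of two atoms each join C6 and C4. One is that pair of carbons, and the other two are the nitrogen-nitrogen double bonds N8-N5 and N9-N1, with N5 and N9 attached to C6, and N8 and N1 attached to C4. Any two of the bridges, with the bridgeheads, trace a six-membered ring.

The reaction as drawn is `C[C@@:6]12[C@H](C3CCC3)C[C@@H:4]([N:8]=[N:5]1)[N:1]=[N:9]2>>C[C:6]1=[N:5][N:8]=[CH:4]C[C@H]1C1CCC1.[N:1]#[N:9]`.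

Reading the two sides against each other, one nitrogen bridge leaves whole. N1 and N9 depart as dinitrogen, `[N:1]#[N:9]`, and every other atom stays in the fragment `C[C:6]1=[N:5][N:8]=[CH:4]C[C@H]1C1CCC1`. Two bonds must break for that, C6-N9 and N1-C4, and N9-N1 becomes the triple bond of dinitrogen. No bond forms between atoms that were unbonded in the reactant. The rest of the change is a reshuffling of bonds within the bridge that stays. C6-N5 rises to a double bond, C4-N8 rises to a double bond, and N8-N5 drops to a single bond. The product ring has six atoms: C6, N5, N8, C4, the methylene carbon and the carbon bearing the cyclobutyl group. C6 keeps its methyl group and C4 its hydrogen, and each of them now has three neighbours in place of four. C6 and C4 are stereocentres in the reactant and are stereocentres no longer in the product, while the carbon bearing the cyclobutyl group remains one. The four-membered ring of that group takes no part in the bond changes.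

No structure was relaxed in a solvent: each number there rests on single points at the gas-phase geometries and is set against the gas phase; energies are electronic, at B3LYP-D3(BJ)/def2-SVP, the barrier counted from the minimum at the reactant end of the path; 0.5 kcal/mol or less counts as about the same.

The calculation gives this loss of dinitrogen a barrier of 10.0 kcal/mol in the gas phase.

None of the four media moves the barrier by more than 0.5 kcal/mol: acetonitrile 0.0 in the conductor-like model and up 0.4 in SMD, toluene up 0.1 and up 0.3: all four count as about the same as in the gas phase.

The charges are IAO charges.

As drawn, the labelled atoms are the bridgehead carbons C6 and C4 and the nitrogens N1, N5, N8 and N9; at them C6-N9 and N1-C4 break, C6-N5 and C4-N8 rise to double bonds, N8-N5 drops to a single bond, and N9-N1 becomes the triple bond of dinitrogen.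

At the transition state the labelled atoms bear about as much charge, signs aside, as at the reactant end of the path: within 0.10 e.

Of every 100 of the 8,461 steps computed alike whose labelled atoms bear about as much charge, signs aside, at the transition state, within 0.10 e, acetonitrile in the conductor-like model lowers the barrier in 54, leaves it about the same in 33 and raises it in 13: this step is one of the 33 with about the same barrier; in SMD acetonitrile leaves this step's barrier about the same.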